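`O=[N+]([O-])c1ccc([C@H:2]([O:7][CH:3]=[CH2:6])[CH:4]=[CH2:5])cc1`

How high is the barrier of this step, and how far does that number differ from one level of theory to the next?

Let us start with the ring in which the bonds change: at the saddle point the reacting atoms form a ring of six atoms, C2, O7, C3, C6, C5 and C4, in the step `O=[N+]([O-])c1ccc([C@H:2]([O:7][CH:3]=[CH2:6])[CH:4]=[CH2:5])cc1>>O=[N+]([O-])c1ccc(/[CH:2]=[CH:4]/[CH2:5][CH2:6][CH:3]=[O:7])cc1`. As drawn, from left to right, this step is a Claisen-type [3,3]-sigmatropic rearrangement of an allyl vinyl or allyl aryl ether, sulfide or amine.

Read the left side of the drawing. C2 carries the benzene ring with the nitro group, and it is bonded to O7 and to C4. C4 is double-bonded to C5, a methylene end. O7 is also bonded to C3, and C3 is double-bonded to C6, the other methylene end. A chain of six atoms runs from C5 through C4, C2, O7 and C3 to C6, with a double bond at each end.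

Now the right side. C6-C5 forms, joining the two methylene ends, and O7-C2 breaks, in the same step. C3-O7 rises to a double bond, the aldehyde group of the product. C2-C4 rises to a double bond beside the benzene ring. C6-C3 drops to a single bond, and C4-C5 drops to a single bond. At the saddle point the six atoms of the ring lie roughly as in the boat form of cyclohexane, not as in its chair form.

The saddle point and the minima on both sides were optimised at B3LYP-D3(BJ)/def2-SVP, and each other level here is a single point on those geometries. How high does the saddle point lie at that level? Where does the product lie against the reactant? And what do the other levels give?

For the energies, here the level is B3LYP-D3(BJ)/def2-SVP in the gas phase, energies are told in electronic energy and a barrier is measured from the reactant at its lowest located minimum, save where something else is named. The calculation gives a 27.7 kcal/mol barrier above the reactant at its lowest located minimum, in electronic energy at B3LYP-D3(BJ)/def2-SVP in the gas phase. For the whole step it finds a reaction energy that comes to -21.7 kcal/mol between the reactant and the product, each at its lowest located minimum, in electronic energy at B3LYP-D3(BJ)/def2-SVP in the gas phase.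

Take the other levels in turn, by their names. The first single point shows a 28.3 kcal/mol barrier above the reactant at its lowest located minimum, in electronic energy at B3LYP/def2-SVP//B3LYP-D3(BJ)/def2-SVP in the gas phase. The whole step comes out with a reaction energy that comes to -23.3 kcal/mol between the reactant and the product, each at its lowest located minimum, in electronic energy at B3LYP/def2-SVP//B3LYP-D3(BJ)/def2-SVP in the gas phase. From B3LYP-D3(BJ)/def2-SVP to B3LYP/def2-SVP//B3LYP-D3(BJ)/def2-SVP the barrier, counted from the reactant at its lowest located minimum, moves by 0.6 kcal/mol: the two values count as about the same; both barriers are in electronic energy in the gas phase.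

The next single point keeps the basis set and changes the functional. Here the saddle point shows a 36.8 kcal/mol barrier above the reactant at its lowest located minimum, in electronic energy at ωB97X-D/def2-SVP//B3LYP-D3(BJ)/def2-SVP in the gas phase. For the whole step there is a reaction energy that comes to -22.0 kcal/mol between the reactant and the product, each at its lowest located minimum, in electronic energy at ωB97X-D/def2-SVP//B3LYP-D3(BJ)/def2-SVP in the gas phase. From B3LYP-D3(BJ)/def2-SVP to ωB97X-D/def2-SVP//B3LYP-D3(BJ)/def2-SVP the barrier, counted from the reactant at its lowest located minimum, rises by 9.1 kcal/mol; both barriers are in electronic energy in the gas phase.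

Last comes the single point with another functional and another basis set. The saddle point now shows a 36.4 kcal/mol barrier above the reactant at its lowest located minimum, in electronic energy at M06-2X/6-311+G(d,p)//B3LYP-D3(BJ)/def2-SVP in the gas phase. The whole step comes to a reaction energy that comes to -19.1 kcal/mol between the reactant and the product, each at its lowest located minimum, in electronic energy at M06-2X/6-311+G(d,p)//B3LYP-D3(BJ)/def2-SVP in the gas phase. From B3LYP-D3(BJ)/def2-SVP to M06-2X/6-311+G(d,p)//B3LYP-D3(BJ)/def2-SVP the barrier, counted from the reactant at its lowest located minimum, rises by 8.7 kcal/mol; both barriers are in electronic energy in the gas phase.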